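What is the barrier of this ring-closing step at each of two kinds of calculation, and what do I allow on a next step with the same bond changes?

The bonds to make and break stand in the step as drawn, `CC(C[CH:4](C)C)[C:1](=O)[OH:5]>>CC1C[C:4](C)(C)[C:1]1=O.[OH2:5]`: C4-C1 forms, O5-H4 forms, C4-H4 breaks, C1-O5 breaks. A carbon-carbon bond forms, a hydrogen-oxygen bond forms, a carbon-hydrogen bond breaks and a carbon-oxygen bond breaks: this step and the other members of its class, steps that start from one molecule, taken from two public data sets and computed anew, share this pattern of bonds. In the steps of one class the same bonds change and the same ones share an atom; the members have at most 10 non-hydrogen atoms.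

The reactant `C[CH:4](C)CC(C)[C:1](=O)[OH:5]` is a branched carboxylic acid with a chain of five carbons, counted from the acid carbon C1. C1 carries a doubly bonded oxygen and the hydroxyl oxygen O5, and O5 carries one hydrogen. The next carbon along the chain bears a methyl group and a hydrogen, and a methylene group joins it to C4. C4 bears two methyl groups and the hydrogen H4, and two carbons lie between C1 and C4. At the saddle point the reacting atoms C1, O5, H4 and C4 form a ring of four atoms. The new C4-C1 bond closes a cyclobutanone, `CC1C[C:4](C)(C)[C:1]1=O`, with four carbons in its ring: C1 is now a ketone carbon bonded to C4, and C4 bears no hydrogen. O5, with the former H4 beside its own hydrogen, is now the water molecule `O`.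

The geometries come from B3LYP-D3(BJ)/def2-SVP; the barriers, electronic energies in the gas phase, count from the minimum at the reactant end of the path. The barrier of this step: 87.4 kcal/mol at B3LYP-D3(BJ)/def2-SVP; 89.1 kcal/mol at ωB97M-V/def2-TZVP; the move, +1.7 kcal/mol. Among the 37 steps of its class computed alike the median move is +2.1 kcal/mol; between +0.9 kcal/mol and +3.9 kcal/mol lie eight of ten: this step lies inside that span. The barrier at ωB97M-V/def2-TZVP of a next step computed alike is estimated by its barrier at B3LYP-D3(BJ)/def2-SVP with the class's median added, give or take 1.8 kcal/mol: in the class itself that held for eight of ten or more of the steps. 1.7 kcal/mol is this step's miss with nothing added, 0.4 kcal/mol its miss with the median added (87.4 kcal/mol gives 89.5 kcal/mol, against 89.1 kcal/mol at ωB97M-V/def2-TZVP); the second is within the allowance. This step is itself among the 37 steps counted.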